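Trust the drawing for the atoms and for little else. Start at the reactant end of the path, with every bond as drawn: `[BH3-:8][NH3+:9].C[C@H](F)[CH:4]=[O:3]>>[BH2:8][NH2:9].C[C@H](F)[CH2:4][OH:3]`. As drawn, from left to right, this step is a transfer of two hydrogens from an amine borane to a carbonyl group.

Read the left side atom by atom. In `[BH3-:8][NH3+:9]` boron B8 and nitrogen N9 are joined to each other, and each carries three hydrogens: H8 is one of those on B8, H9 one of those on N9. In `C[C@H](F)[CH:4]=[O:3]` C4 is the carbonyl carbon, double-bonded to O3 and carrying a hydrogen of its own. Its neighbour bears the fluorine, a methyl group and a hydrogen, and that carbon has the same neighbours on both sides of the arrow.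

Now the right side. In `C[C@H](F)[CH2:4][OH:3]` the former H8 stands on C4 and the former H9 on O3, while `[BH2:8][NH2:9]` has kept two hydrogens on B8 and two on N9. Two bonds form, H8-C4 and H9-O3. Two bonds break, H9-N9 and B8-H8. C4-O3 drops to a single bond. The drawing names these changes and stops there: heights and sequence are for the calculation to settle.

Any number needs its terms stated. What follows is electronic energy at B3LYP-D3(BJ)/def2-SVP in the gas phase wherever nothing else is named, with each barrier counted from the complex of the two partners. The bond orders are of Wiberg's kind, in the IAO basis.

Where do H9 and H8 stand between their old and new partners? At 25% of the stretch of the path in which the bonds change the electronic energy at B3LYP-D3(BJ)/def2-SVP in the gas phase is 7.7 kcal/mol above the complex of the two partners, with H9-O3 at 1.60 Å (bond order 0.14), H8-C4 at 1.70 Å (0.18), H9-N9 at 1.06 Å (0.76), B8-H8 at 1.26 Å (0.77).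

Where does the transition state lie? The transition state lies at 42% of the stretch of the path in which the bonds change.

How high is that saddle point? Computed, the climb comes out as a barrier of 8.9 kcal/mol in electronic energy above the complex of the two partners at B3LYP-D3(BJ)/def2-SVP in the gas phase. Beside it stands a barrier of 12.0 kcal/mol in electronic energy above the complex of the two partners at ωB97M-V/def2-TZVP//B3LYP-D3(BJ)/def2-SVP in the gas phase.

Position along the stretch is one thing, but how much have the four bonds actually changed at that saddle point? The four forming and breaking bonds have made 33% of their change in bond order at the transition state, on average: by that measure (under 40% early, over 60% late) it is early; where it lies on the way, in per cent of the stretch, is another measure.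

Do the two bonds at H9 change one after the other, or does H9-N9 give way only as H9-O3 grows? Along the path H9-O3 and H9-N9 change together.

And what of the two bonds at H8, B8-H8 and H8-C4? B8-H8 is half changed at 45% of the stretch of the path in which the bonds change, and H8-C4 is half changed at 46% of that stretch. The path runs in one stage.

Which atoms hold H9 and H8 once the stretch has almost run out? At 99% of the stretch of the path in which the bonds change the electronic energy at B3LYP-D3(BJ)/def2-SVP in the gas phase is 13.5 kcal/mol below the complex of the two partners, with H9-O3 at 0.97 Å (bond order 0.79), H8-C4 at 1.11 Å (0.89), H9-N9 at 1.87 Å (0.08), B8-H8 at 1.98 Å (0.06). At 99% of that stretch the path is not yet at its end: the energy there lies 3.9 kcal/mol above the minimum at the product end of the path. The calculation gives a reaction energy in electronic energy between the minima at the two ends of the path at B3LYP-D3(BJ)/def2-SVP in the gas phase that comes to -17.4 kcal/mol.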